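`C[S:3]Cc1cccc(C(F)(F)F)c1.N#C[CH2:8][Br:2]`

Start with what sits on the two reacting centres. The sulfur S3 carries a methyl group and a benzyl group, and the benzyl ring bears a trifluoromethyl group at the meta position. The carbon C8 is a methylene carbon with a cyano group on one side and Br2 on the other. The reaction as drawn is `C[S:3]Cc1cccc(C(F)(F)F)c1.N#C[CH2:8][Br:2]>>C[S@@+:3](Cc1cccc(C(F)(F)F)c1)[CH2:8]C#N.[Br-:2]`. As drawn, from left to right, this step is a bimolecular alkylation of a sulfide by an alkyl halide to a sulfonium salt. S3-C8 forms and C8-Br2 breaks. The drawn products are a sulfonium cation with S3 as its charged centre and a free bromide.

From these structures alone one would expect a single passage through one transition state, with both bonds changing in the same stage. The forecaster reasoned that sulfur should stay a reactive partner for C8, even though the trifluoromethyl group would slightly weaken S3 through the benzylic carbon. It reasoned that the cyano group should activate C8 and that bromide should leave easily. The forecaster argued that the path would have to climb against the separation of charge, and that the polar surroundings would lower that cost. It guessed a figure for the barrier from this balance. It also expected the transition state to sit centrally along the way. The forecaster reasoned that bromine would leave readily once the sulfur came near, so C8-Br2 should change before S3-C8.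

Now to the numbers. For everything that comes next, the level is B3LYP-D3(BJ)/ma-def2-SVP (with p functions on hydrogen) in a conductor-like polarizable continuum model of acetonitrile and the energies are given in electronic energy, unless something else is named; a barrier is counted from the complex of the two partners; the geometries were optimised in that medium too. By bond order is meant the Wiberg bond order in the IAO basis.

How many stages does the path run in? The blind forecast that the path would run in one stage holds: the path runs in one stage.

On the climb, look at the distances from C8 to S3 and to Br2: at 25% of the stretch of the path in which the bonds change the electronic energy at B3LYP-D3(BJ)/ma-def2-SVP (with p functions on hydrogen) in a conductor-like polarizable continuum model of acetonitrile is 9.8 kcal/mol above the complex of the two partners, with S3-C8 at 2.70 Å (bond order 0.16), C8-Br2 at 2.28 Å (0.71).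

Where does the transition state lie? The transition state lies at 50% of the stretch of the path in which the bonds change. The blind forecast that the transition state would be central holds: the two forming and breaking bonds have made 49% of their change in bond order at the transition state, on average: by that measure (under 40% early, over 60% late) it is central; where it lies on the way, in per cent of the stretch, is another measure.

How high is that pass? The calculation gives a 22.3 kcal/mol barrier in electronic energy above the complex of the two partners at ωB97M-V/def2-TZVP//B3LYP-D3(BJ)/ma-def2-SVP (with p functions on hydrogen) in a conductor-like polarizable continuum model of acetonitrile. The path's own profile carries a 14.0 kcal/mol barrier in electronic energy above the complex of the two partners at B3LYP-D3(BJ)/ma-def2-SVP (with p functions on hydrogen) in a conductor-like polarizable continuum model of acetonitrile. The blind forecast of 20.0 kcal/mol for the barrier in electronic energy above the complex of the two partners at B3LYP-D3(BJ)/ma-def2-SVP (with p functions on hydrogen) in a conductor-like polarizable continuum model of acetonitrile was 6.0 kcal/mol too high.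

On the sequence of the two bonds: the blind forecast that C8-Br2 would change before S3-C8 along the path has the numbers leaning in its favour: the bond orders on the climb put C8-Br2 ahead, though not by enough on every measure for a firm call.

Then comes the view of S3 and Br2 around C8 on the way down: at 97% of the stretch of the path in which the bonds change the electronic energy at B3LYP-D3(BJ)/ma-def2-SVP (with p functions on hydrogen) in a conductor-like polarizable continuum model of acetonitrile is 1.1 kcal/mol above the complex of the two partners, with S3-C8 at 1.96 Å (bond order 0.86), C8-Br2 at 2.97 Å (0.06).

At 97% of that stretch the path is not yet at its end: the energy there lies 7.8 kcal/mol above the minimum at the product end of the path. The step as a whole has a reaction energy in electronic energy between the minima at the two ends of the path at B3LYP-D3(BJ)/ma-def2-SVP (with p functions on hydrogen) in a conductor-like polarizable continuum model of acetonitrile that comes to -6.7 kcal/mol.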